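Let us put both partners on the board and read off what sits where. The first is `CC[C:6]#[N+:2][N-:4]C`. C6 carries an ethyl group and is drawn with a triple bond to N2. N2 bears the formal positive charge, and its neighbour N4 bears the formal negative charge and a methyl group. The second partner is `C=[C:9]=[CH2:7]`, three carbons in a row with two cumulated double bonds. C9 is the central carbon, C7 is one methylene end, and the other methylene end has no label, which tells us that it stays outside the ring.

The product is `C=[C:9]1[N:4](C)[N:2]=[C:6](CC)[CH2:7]1`. We read a ring of five members in it: N4, N2, C6, C7 and C9. Two bonds form. C6-C7 is a new bond between the ethyl-bearing carbon and the methylene end. N4-C9 is a new bond between the methyl-bearing nitrogen and the central carbon. Inside the partners, C6-N2 goes from the drawn triple bond to a double bond, and C7-C9 drops to a single bond. The untouched double bond of the second partner ends up as a methylene group hanging on C9, next to the ring nitrogen that holds the methyl group.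

What do we want to know? Where along the path does the transition state lie? How long are the two new bonds there, and how high does the energy stand? What does the path look like as a whole? And where do the atoms stand once the ring is all but closed?

Two conventions go up in the corner of the board, and then we walk. On the language for bonds: by bond order is meant the Wiberg bond order in the IAO basis, by charge the IAO charge. On the energies: barriers are counted from the complex of the two partners; unless something else is named they are given in electronic energy, in the gas phase, at B3LYP-D3(BJ)/def2-SVP.

We start with the overall form of the path, where the path runs in one stage. Now to the top of the climb, where we look at the two gaps across which the partners face each other, C6 toward C7 and N4 toward C9. The calculation finds that at 29% of the stretch of the path in which the bonds change the electronic energy at B3LYP-D3(BJ)/def2-SVP in the gas phase is 9.7 kcal/mol above the complex of the two partners, with C6-C7 at 2.38 Å (bond order 0.23), N4-C9 at 2.39 Å (0.21). On the question of position, judged by how far the bond changes have come, the transition state is early.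

That point is the saddle point itself, and as a barrier we write it down as a 9.7 kcal/mol barrier in electronic energy above the complex of the two partners at B3LYP-D3(BJ)/def2-SVP in the gas phase. Right beside it goes the value from the second treatment on the same geometries, an 11.8 kcal/mol barrier in electronic energy above the complex of the two partners at ωB97M-V/def2-TZVP//B3LYP-D3(BJ)/def2-SVP in the gas phase.

How far along is each new bond when it reaches the middle of its own change? For the carbon-carbon bond, C6-C7 is half changed at 47% of the stretch of the path in which the bonds change. For the nitrogen-carbon bond, N4-C9 is half changed at 56% of that stretch.

What remains is the product end. There we look at the same two distances again, now as ring bonds, and at where the energy has arrived relative to our starting complex. In the computed path, at 97% of the stretch of the path in which the bonds change the electronic energy at B3LYP-D3(BJ)/def2-SVP in the gas phase is 62.5 kcal/mol below the complex of the two partners, with C6-C7 at 1.62 Å (bond order 0.97), N4-C9 at 1.51 Å (1.01).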